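`C[C:5](Cl)=[C:3]=O.FC(F)[CH:6]=[O:4]`

Which bonds have to be made and broken at C5, C3, O4 and C6 in `C[C:5](Cl)=[C:3]=O.FC(F)[CH:6]=[O:4]>>C[C@@:5]1(Cl)[C:3](=O)[O:4][C@H:6]1C(F)F`?

The step drawn here, read from left to right, is a [2+2] cycloaddition of a ketene with a carbonyl compound to a beta-lactone.

Two bonds have to be made: C5-C6, which joins a carbon of the ketene to the carbonyl carbon of the aldehyde, and C3-O4, which joins the central ketene carbon to the aldehyde oxygen. C5-C3 drops to a single bond, and C6-O4 drops to a single bond.

Now let us look at each molecule. The ketene `C[C:5](Cl)=[C:3]=O` has three heavy atoms in a row, linked by two double bonds: C5, C3 and an oxygen that carries no label. That oxygen has no label because its double bond to C3 stands on both sides of the arrow. C3 bears no substituent at all. C5 bears the two substituents of the ketene, a methyl group and a chlorine atom.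

The aldehyde `FC(F)[CH:6]=[O:4]` has its carbonyl carbon C6 double-bonded to O4. C6 also bears a hydrogen and a difluoromethyl group, whose carbon holds two fluorine atoms and one hydrogen. O4 is bonded to C6 alone.

The product `C[C@@:5]1(Cl)[C:3](=O)[O:4][C@H:6]1C(F)F` holds a new four-membered ring of three carbons and one oxygen, C5, C3, O4 and C6. C3 is now the carbonyl carbon of the lactone, with O4 in the ring and the unlabelled oxygen outside it. C5 and C6 are now stereocentres, each drawn with a defined configuration.

In this class two molecules meet at the saddle point; level, geometries and harmonic frequencies: B3LYP-D3(BJ)/def2-SVP, gas phase; both barriers count from the separated molecules. Zero-point energy is what a molecule's vibrations keep at absolute zero; a barrier takes in its change from starting point to saddle point. This reaction's barrier: 16.1 kcal/mol in electronic energy, 17.5 kcal/mol with zero-point energy; the correction is +1.4 kcal/mol. In the 380 reactions counted for this class the median correction is +1.6 kcal/mol, four in five from +1.2 kcal/mol to +1.9 kcal/mol. For a further reaction of the class: its electronic barrier plus 1.6 kcal/mol, margin 0.4 kcal/mol: enough in at least four of five counted reactions. Here: 16.1 kcal/mol plus 1.6 kcal/mol makes 17.7 kcal/mol, against 17.5 kcal/mol computed: 0.2 kcal/mol apart, inside the margin.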